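At the reactant end of the path, before any bond has started to change, the two reactants are separate molecules and every reacting atom still has the bonding of its own molecule. Drawn with labels on the reacting atoms, the reaction is `Cl[C:4]#[N+:2][O-:9].C[C:6](c1ccc(OC(F)(F)F)cc1)=[S:3]>>C[C@:6]1(c2ccc(OC(F)(F)F)cc2)[O:9][N:2]=[C:4](Cl)[S:3]1`. The step drawn here, read from left to right, is a 1,3-dipolar cycloaddition of a nitrile oxide to a thiocarbonyl group.

The first molecule is a short chain of three heavy atoms with a chlorine at one end. C4 bears that chlorine and is joined by a triple bond to N2, and N2 is joined by a single bond to O9. As drawn, N2 carries a formal positive charge and O9 a formal negative charge. The chain therefore has two reacting ends, C4 and O9, with N2 in the middle.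

The second molecule is a thioketone. Its C6 is joined by a double bond to S3 and bears two further groups: a methyl group and a benzene ring. The ring carries a trifluoromethoxy group at the position opposite its link to C6, so this group stands on the ring and is set apart from the reacting atoms. Beyond S3, the thiocarbonyl carbon has no hydrogen, and the chain has none at all.

Two bonds form in this step: C4-S3 joins the carbon end of the chain to the sulfur, and O9-C6 joins the oxygen end to the thiocarbonyl carbon. N2 gains no new partner. No bond breaks as drawn. C4-N2 drops to a double bond, and S3-C6 drops to a single bond. O9-N2 is drawn single on both sides of the arrow. The formal charges on N2 and O9 are absent from the drawn product, which is neutral at every atom.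

At the saddle point the reacting atoms C4, N2, O9, C6 and S3 form a ring of five atoms. In the product the ring runs from C6 through O9, N2, C4 and S3 back to C6. C4 keeps its chlorine and now stands between N2 and S3. C6 now bears four different substituents: O9, S3, the methyl group and the aryl ring.

Counted from the complex of the two partners, the energies are electronic, at B3LYP-D3(BJ)/def2-SVP in the gas phase; how far a bond has come is measured by the share made of its change in Wiberg bond order from end to end of the path. The step has a barrier of 6.7 kcal/mol and a reaction energy of -35.6 kcal/mol. At the saddle point C4-S3 measures 2.47 Å (bond order 0.24) and O9-C6 measures 2.55 Å (bond order 0.13). At the saddle point the two forming bonds have come 19% of their way on the mean; its class, 64 steps computed alike, has a median of 23%, with eight of ten from 18% to 24%: this step lies at the lower edge of that span, within a point of its end. These steps split at their median reaction energy, -35.4 kcal/mol: the more downhill half has its saddle points at a median of 20%, the other half at 24%: in this class the bonds have come less far at the saddle points of the more downhill steps; this step is of the more downhill half. Its class beside two others computed alike, in the order of their median reaction energies; each gives that median and the median of how far the bonds have come at the saddle points: this step's class, 64 steps: -35.4 kcal/mol, 23%; a propargyl Claisen-type [3,3]-sigmatropic rearrangement to an allene, 190 steps: -24.2 kcal/mol, 38%; a ring opening of an aziridine to an azomethine ylide, 51 steps: -1.2 kcal/mol, 58%. Eight of ten or more of the steps of this step's class keep within 5 points of its median; allow for as much on a next step of the class; less far the more downhill that next step is. This step's reaction energy is better taken from ωB97M-V/def2-TZVP, which on the same geometries gives -48.0 kcal/mol. At ωB97M-V/def2-TZVP the median reaction energy for this step's class would be about -45 kcal/mol in place of -35.4 kcal/mol. At ωB97M-V/def2-TZVP the median reaction energy for the ring opening of an aziridine to an azomethine ylide would be about +7 kcal/mol in place of -1.2 kcal/mol, so over half of the steps counted for it are uphill, not downhill.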